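Which barrier does the step `C[C:1](=[O:4])[CH:2](O)[NH2:6]>>[H]/[N:6]=[C:2](\O)[CH:1](C)[OH:4]` have at each level of theory applied to one set of optimised structures?

Two bonds must be made, C1-H2 and O4-H6, and two must be broken, C2-H2 and N6-H6. The hydrogen H2 passes from C2 to C1, and the hydrogen H6 passes from N6 to O4. In the same step C2-N6 rises to a double bond and C1-O4 drops to a single bond. The methyl group stays on C1 and the hydroxyl group stays on C2.

The saddle point and the minima on both sides were optimised at B3LYP-D3(BJ)/def2-SVP, and every other level here is a single point on those geometries. At the saddle point the reacting atoms form a ring of six atoms: C1, H2, C2, N6, H6 and O4.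

How high is that saddle point? What reaction energy separates the two ends of the path? And how far does the barrier differ at each of the other levels?

Barriers are counted from the minimum at the reactant end of the path; unless something else is named they are given in electronic energy, in the gas phase, at B3LYP-D3(BJ)/def2-SVP. For the shift of the two hydrogens, the calculation finds a barrier of 43.6 kcal/mol in electronic energy above the minimum at the reactant end of the path at B3LYP-D3(BJ)/def2-SVP in the gas phase. The step as a whole comes with a reaction energy of -0.4 kcal/mol in electronic energy between the minima at the two ends of the path at B3LYP-D3(BJ)/def2-SVP in the gas phase.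

Now the first of the single points. Here the computed saddle point stands at a barrier of 43.6 kcal/mol in electronic energy above the minimum at the reactant end of the path at B3LYP/def2-SVP//B3LYP-D3(BJ)/def2-SVP in the gas phase. For the two ends of the step there is a reaction energy of -0.3 kcal/mol in electronic energy between the minima at the two ends of the path at B3LYP/def2-SVP//B3LYP-D3(BJ)/def2-SVP in the gas phase. In electronic energy in the gas phase, the change from B3LYP-D3(BJ)/def2-SVP to B3LYP/def2-SVP//B3LYP-D3(BJ)/def2-SVP moves the barrier, counted from the minimum at the reactant end of the path, by 0.1 kcal/mol, which counts as about the same.

Two single points remain. In the calculation the saddle point now stands at a barrier of 46.4 kcal/mol in electronic energy above the minimum at the reactant end of the path at M06-2X/def2-TZVP//B3LYP-D3(BJ)/def2-SVP in the gas phase. The step as a whole comes with a reaction energy of -1.1 kcal/mol in electronic energy between the minima at the two ends of the path at M06-2X/def2-TZVP//B3LYP-D3(BJ)/def2-SVP in the gas phase. In electronic energy in the gas phase, the change from B3LYP-D3(BJ)/def2-SVP to M06-2X/def2-TZVP//B3LYP-D3(BJ)/def2-SVP raises the barrier, counted from the minimum at the reactant end of the path, by 2.8 kcal/mol.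

One single point is left. The same saddle point is computed with a barrier of 46.3 kcal/mol in electronic energy above the minimum at the reactant end of the path at ωB97M-V/def2-TZVP//B3LYP-D3(BJ)/def2-SVP in the gas phase. For the two ends of the step there is a reaction energy of -0.1 kcal/mol in electronic energy between the minima at the two ends of the path at ωB97M-V/def2-TZVP//B3LYP-D3(BJ)/def2-SVP in the gas phase. In electronic energy in the gas phase, the change from B3LYP-D3(BJ)/def2-SVP to ωB97M-V/def2-TZVP//B3LYP-D3(BJ)/def2-SVP raises the barrier, counted from the minimum at the reactant end of the path, by 2.7 kcal/mol.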